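The forecaster could see the structures, the bonds that change, the level and the medium, and none of the calculation's numbers: no energy, no length, no bond order. The step as drawn is `CC(=O)[CH:7]=[N+:1]=[N-:2].CCO[CH:6]=[C:8](C)C>>CCO[C@H:6]1[C@@H:7](C(C)=O)[N:1]=[N:2][C:8]1(C)C`. As drawn, from left to right, this step is a 1,3-dipolar cycloaddition of a diazo compound to an alkene. Partner A is `CC(=O)[CH:7]=[N+:1]=[N-:2]`, which bears N1, N2 and C7, and partner B is `CCO[CH:6]=[C:8](C)C`, which bears C6 and C8.

What can be read off the drawing? C7 carries the acetyl group and stands at the end of the chain of C7, N1 and N2. C6 carries the ethoxy group, and C8 carries two methyl groups. C7-C6 and N2-C8 are the new bonds, and they close a ring of five atoms. C7-N1 and C6-C8 each drop to a single bond. In the product N1 and N2 sit side by side in the ring, joined by a double bond as drawn. C6 keeps the ethoxy group, C7 keeps the acetyl group, and C8 keeps both methyl groups.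

What should the saddle point look like, judged from these structures alone? The forecaster reasoned that the ketone on C7 would pull electron density out of the diazo unit and make N2 the electrophilic end. It reasoned that the ethoxy group on C6 would push electron density onto C8. It expected a good polarity match, with N2-C8 short at the transition state and C7-C6 still long.

How high should the barrier be? The forecaster thought the two methyl groups on C8 would add some cost to forming the new bond there. It reasoned that the loss of translational and rotational entropy in a bimolecular step would add to the barrier. The forecaster argued that a clearly exergonic step with both forming bonds long should have an early transition state.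

How high is the climb? What follows is free energy (harmonic, 1 atm) at M06-2X/def2-TZVP on geometries from B3LYP-D3(BJ)/def2-SVP in the gas phase, with each barrier counted from the separated molecules, wherever nothing else is named. The energy spent on the two partners comes first. The electronic distortion energy of partner B at B3LYP-D3(BJ)/def2-SVP in the gas phase, 11.8 kcal/mol, is smaller than that of partner A, 27.9 kcal/mol. The 27.9 kcal/mol of electronic energy to distort partner A, the 11.8 kcal/mol of electronic energy to distort partner B and the electronic interaction energy of -24.2 kcal/mol between them add up to the barrier of 15.5 kcal/mol in electronic energy above the separated molecules at B3LYP-D3(BJ)/def2-SVP in the gas phase. The step as a whole faces a barrier that comes to 37.8 kcal/mol above the separated molecules, in free energy (harmonic, 1 atm) at M06-2X/def2-TZVP//B3LYP-D3(BJ)/def2-SVP in the gas phase. The blind forecast of 27.0 kcal/mol for the barrier in free energy (harmonic, 1 atm) above the separated molecules at M06-2X/def2-TZVP//B3LYP-D3(BJ)/def2-SVP in the gas phase was 10.8 kcal/mol too low. The step as drawn closes with a reaction energy that comes to -8.4 kcal/mol between the separate, relaxed molecules of the two sides, in free energy (harmonic, 1 atm) at M06-2X/def2-TZVP//B3LYP-D3(BJ)/def2-SVP in the gas phase.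

How long are the forming bonds at the saddle point? The optimised structure has C7-C6 measuring 2.29 Å at the transition state. The forecast of 2.60 Å for C7-C6 was 0.31 Å too long. On the nitrogen side the geometry has N2-C8 measuring 2.12 Å. The forecast of 2.10 Å for N2-C8 was 0.02 Å too short, which counts as a hit. The product has C7-C6 measuring 1.54 Å at the product end of the path and N2-C8 measuring 1.50 Å.

What moves at the saddle point? The structure carries a single imaginary frequency of 471i cm-1. Of the stretching of the two forming bonds in the imaginary mode, C7-C6 makes up 55%. Along the path the bonds change in one stage.

Does charge pass between the partners on the way to the saddle point? By bond order is meant the Wiberg bond order in the IAO basis, by charge the IAO charge, at B3LYP-D3(BJ)/def2-SVP. Partner A has taken up 0.09 e of charge at the transition state, and partner B has given up 0.09 e of charge at the transition state.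

How far along the path does the saddle point stand? The bond order of C7-C6 at the transition state, 0.33, and that of N2-C8, 0.36, are about the same. Elsewhere the structure shows a C7-N1 bond order of 1.19 at the transition state, a C6-C8 bond order of 1.41 and an N1-N2 bond order of 2.24. C7-C6 has made 34% of its change in bond order, and N2-C8 has made 38% of its change in bond order. The two forming bonds have made 36% of their change in bond order on average, with a synchronicity of 0.94 at the transition state. The blind forecast that the transition state would be early holds: the saddle point is early.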